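Which bonds are made and broken in the step `C/[C:3]([CH3:7])=[CH:8]/[CH:2]=[N:1]/C1CC1>>C[C:3](=[CH2:7])/[CH:8]=[CH:2]\[NH:1]C1CC1`, and what stands on each side of it? The bond H7-N1 has to be made and the bond H7-C7 has to be broken. As drawn, from left to right, this step is a [1,5] sigmatropic shift of hydrogen from a methyl group, cis to the imine carbon and facing the lone pair of nitrogen, to the nitrogen of a 1-azadiene, giving a dienamine. The reactant is an imine whose C2-N1 double bond is conjugated with the C3-C8 double bond. N1 bears a cyclopropyl group, drawn trans to C8 across C2-N1. C7 is the methyl group that holds H7, and a further methyl group, unlabelled, sits on C3. On the product side C2-N1 drops to a single bond and C8-C2 rises to a double bond. C3-C8 drops to a single bond and C7-C3 rises to a double bond. C7 is a methylene end in the product, and N1 is an amine nitrogen carrying the former H7. The new C8-C2 double bond is drawn cis, with C3 and N1 on one side of it. In this class one molecule becomes another; a reaction energy here is the product side's energy less the reactant side's, taken between the reactant and the product, each at its lowest located minimum; everything here is at B3LYP-D3(BJ)/def2-SVP in the gas phase, the geometries and harmonic frequencies too; free energies are for ideal gases at 298.15 K, each species at 1 atm. This step's reaction energy is 6.0 kcal/mol in electronic energy and 6.9 kcal/mol in free energy: a correction of +0.9 kcal/mol. +0.2 kcal/mol is the entropy term by itself: with the count of molecules unchanged, translation carries over and rotation nearly so; beside the entropy term stands +0.7 kcal/mol of zero-point energy and thermal enthalpy. Whatever the class, over 14,077 computed steps in which one molecule becomes another, the largest with 26 non-hydrogen atoms, the median correction is 0.0 kcal/mol, four in five from -1.7 kcal/mol to +2.8 kcal/mol; so a step of no known class is estimated by its electronic reaction energy unchanged, with 2.8 kcal/mol as the margin. Set apart as this class, 71 counted steps show a median correction of +1.2 kcal/mol, with +0.7 kcal/mol to +2.0 kcal/mol for four in five; this step's own correction lies inside that range. Knowing the class sharpens the estimate: add 1.2 kcal/mol to the electronic reaction energy of a further step to reach the one in free energy, margin 0.8 kcal/mol, as far as that range reaches from the median; the margins told here describe the correction's spread, not the reaction energy's accuracy. On this step the coarser rule adds nothing: 6.0 kcal/mol against 6.9 kcal/mol computed, 0.9 kcal/mol apart, inside the coarser rule's margin of 2.8 kcal/mol. The class's rule, worked likewise: 6.0 kcal/mol plus 1.2 kcal/mol gives 7.2 kcal/mol, 0.3 kcal/mol from the computed 6.9 kcal/mol, inside the class's margin of 0.8 kcal/mol; here the class's rule comes nearer.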